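Notes to self on this one. Start at the reactant end, with both molecules as drawn on the left: `O=c1o[c:2](-c2ccccc2)[cH:4][cH:3][cH:9]1.Cl[C:8]#[CH:5]>>O=C1O[C@@:2]2(c3ccccc3)[CH:4]=[CH:3][C@@H:9]1[C:8](Cl)=[CH:5]2`. As drawn, from left to right, this step is a Diels-Alder reaction of a 2-pyrone with an alkyne.

The pyrone is a six-membered ring. Going round it from the ring oxygen, the atoms are C2, C4, C3, C9 and the carbonyl carbon, which closes back onto that oxygen. C2 carries the phenyl group and has no hydrogen. C4, C3 and C9 each carry one hydrogen. The partner is small: a carbon-carbon triple bond, C8-C5, with the chlorine on C8 and a hydrogen on C5.

Reading the right-hand side, two bonds form: C9-C8 and C2-C5. So the chlorine-bearing carbon goes to C9, and the carbon with the hydrogen goes to C2, the one with the phenyl group. No bond breaks in the drawing. C2 ends up with four neighbours: the ring oxygen, the phenyl carbon, C4 and C5. C9 also has four: the carbonyl carbon, C3, C8 and its hydrogen. In the drawn product, C2 and C9 are linked in three ways: through the ring oxygen and the carbonyl carbon, through C4 and C3, and through C5 and C8. There, C3-C4 is drawn double, C9-C3 and C4-C2 are drawn single, and C8-C5 is drawn double. The chlorine stays on C8 and the phenyl group stays on C2.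

Conventions for these notes: bond orders are Wiberg bond orders in the IAO basis. Also, energies are given in electronic energy at B3LYP-D3(BJ)/def2-SVP in the gas phase, unless something else is named, and a barrier is counted from the complex of the two partners.

Where does the transition state lie? The transition state comes at 39% of the stretch of the path in which the bonds change.

How far have the two forming bonds come at that saddle point? The two forming bonds have made 33% of their change in bond order at the transition state, on average: by that measure (under 40% early, over 60% late) it is early; where it lies on the way, in per cent of the stretch, is another measure.

How high is the saddle point? The calculation gives a barrier of 26.0 kcal/mol in electronic energy above the complex of the two partners at B3LYP-D3(BJ)/def2-SVP in the gas phase. Beside it stands a barrier of 27.9 kcal/mol in electronic energy above the complex of the two partners at ωB97M-V/def2-TZVP//B3LYP-D3(BJ)/def2-SVP in the gas phase.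

The path runs in one stage.

Now the atoms to watch are C9 with C8, and C2 with C5. 48% into the stretch of the path in which the bonds change, the electronic energy at B3LYP-D3(BJ)/def2-SVP in the gas phase stands at 24.3 kcal/mol above the complex of the two partners; C9-C8 is 2.10 Å long (bond order 0.47), C2-C5 is 2.18 Å long (0.43).

Then the same two pairs once more, C9 with C8 and C2 with C5. 100% into that stretch the energy stands at -21.1 kcal/mol; C9-C8 is 1.57 Å long (bond order 0.94), C2-C5 is 1.67 Å long (0.91).

At 100% of that stretch the path is not yet at its end: the energy there lies 10.6 kcal/mol above the minimum at the product end of the path. The calculation assigns the step a reaction energy in electronic energy between the minima at the two ends of the path at B3LYP-D3(BJ)/def2-SVP in the gas phase that comes to -31.7 kcal/mol.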